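`CO[CH2:7][CH2:4][NH:8]C=O`

Start with what sits where: C7 carries the methoxy oxygen, C4 next to it carries N8, and N8 carries a formyl group and one hydrogen of its own. The step as drawn: `CO[CH2:7][CH2:4][NH:8]C=O>>O=C[NH+:8]=[CH-:4].CO[CH3:7]`. What changes in this step is this: a carbon-hydrogen bond forms, a carbon-carbon bond breaks, a carbon-hydrogen bond breaks and a carbon-nitrogen single bond becomes a double bond; the class of this step holds steps that start from one molecule, taken from two public data sets and computed anew, that share one pattern of such changes with it. For the class it counts which bonds change and which of them share an atom, nothing else in the molecule; no member has more than 10 non-hydrogen atoms.

Note to self on the reactant: it is one open-chain molecule, a formamide with a methoxyethyl chain on nitrogen, and there is no ring anywhere as drawn. C7 and C4 are both methylene carbons, and H4 is one of the two hydrogens on C4. Now the bonds by label. C4-H4 breaks and C7-H4 forms, with H4 the same atom in both. C7-C4 breaks in the same step; it is the one link between the two ends of the chain, so one molecule gives two. C4-N8 rises to a double bond. At the saddle point C4, C7 and H4 form a three-membered ring, with N8 outside it. New on the product side: C7 is now a methyl carbon with the former H4 as its third hydrogen, and that fragment is dimethyl ether. In the other fragment C4 bears one hydrogen and a formal negative charge, and N8 bears the formal positive charge.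

In this class one molecule passes through the saddle point; its barriers here are measured from the minimum at the reactant end of the path, at B3LYP-D3(BJ)/def2-SVP, gas phase, on that level's own geometries and harmonic frequencies. At absolute zero the vibrations still hold energy, the zero-point energy; its change up to the saddle point corrects the electronic barrier. In electronic energy the barrier is 97.2 kcal/mol, with zero-point energy 93.5 kcal/mol: this step's correction comes to -3.7 kcal/mol. 89 steps counted for the class: a median correction of -5.0 kcal/mol, four in five between -5.6 kcal/mol and -4.2 kcal/mol; this step's correction lies over that range. With 5.0 kcal/mol taken off, the electronic barrier met the barrier with zero-point energy within 0.8 kcal/mol in at least four of five counted steps; the same serves for a further step of the class. The rule's answer for this step is 92.2 kcal/mol, the calculated barrier 93.5 kcal/mol; they part by 1.3 kcal/mol: outside the margin.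

How often such an estimate holds was counted on some computed cases of the class; for further cases it may hold less often.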